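`CS[C:3](=[S:7])[O:4][C@H:1](C(C)=O)[CH2:8]c1ccccc1`

The bonds at issue are H8-S7, H8-C8 and C1-O4, and their non-hydrogen atoms carry these labels in the reaction as drawn: `CS[C:3](=[S:7])[O:4][C@H:1](C(C)=O)[CH2:8]c1ccccc1>>CS[C:3]([SH:7])=[O:4].CC(=O)/[CH:1]=[CH:8]\c1ccccc1`. The step drawn here, read from left to right, is a Chugaev elimination.

The reactant `CS[C:3](=[S:7])[O:4][C@@H:1]([CH2:8]c1ccccc1)C(C)=O` is a xanthate ester. Its thiocarbonyl carbon C3 bears a methylthio group, and O4 links C3 to C1, a stereocentre that carries an acetyl group. Next to C1 stands C8, a methylene carbon that carries a phenyl ring and two hydrogens, one of which is H8. The product side has two molecules. One is `CS[C:3](=[O:4])[SH:7]`, in which C3 is a carbonyl carbon and S7 is a thiol sulfur. The other is the enone `CC(=O)/[CH:1]=[CH:8]\c1ccccc1`, in which the acetyl group and the phenyl ring stand cis across the alkene, and C1 is a stereocentre no longer.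

Three changes are drawn at the hydrogen and at the oxygen. The new H8-S7 bond forms, the H8-C8 bond breaks, and the C1-O4 bond breaks, which parts the sulfur-bearing fragment from the carbon chain. In the same step, C8-C1 rises to a double bond, O4-C3 rises to a double bond, and C3-S7 drops to a single bond. At the transition state the reacting atoms form a ring of six atoms: H8, S7, C3, O4, C1 and C8.

In this class one molecule becomes two; the level is B3LYP-D3(BJ)/def2-SVP in the gas phase, for geometries and harmonic frequencies too; each reaction energy is the difference between the separate, relaxed molecules of the two sides: what the product side has, less what the reactant side has; 298.15 K, every species an ideal gas at 1 atm. This step's reaction energy: 14.3 kcal/mol in electronic energy, -2.3 kcal/mol in free energy; the correction is -16.6 kcal/mol. -13.1 kcal/mol is the entropy term by itself: splitting one molecule into two trades vibration for translation and rotation; zero-point energy and thermal enthalpy make up the other -3.5 kcal/mol of the correction. Across all classes, over 8,144 computed steps in which one molecule becomes two (none larger than 24 non-hydrogen atoms), the correction has a median of -15.1 kcal/mol, and four in five lie between -17.1 kcal/mol and -13.3 kcal/mol; so a step of no known class is estimated by its electronic reaction energy less 15.1 kcal/mol, with 2.0 kcal/mol as the margin. The margin is too narrow for some kinds of splitting, though, which take off about 18 kcal/mol. For the 152 steps counted in this class alone the correction has a median of -18.1 kcal/mol and spans -19.3 kcal/mol to -17.2 kcal/mol in four cases of five; this step lies over that range. The reaction energy in free energy of a further step of this class is estimated by its electronic reaction energy less 18.1 kcal/mol, the margin being 1.2 kcal/mol, as far as that range reaches from the median; the two margins come from how far the corrections scatter; the error of the level itself is in neither. Worked on this step, the rule by the count of molecules gives -0.8 kcal/mol; computed: -2.3 kcal/mol; 1.5 kcal/mol apart, inside the count's margin of 2.0 kcal/mol. The class's rule, worked likewise: 14.3 kcal/mol less 18.1 kcal/mol gives -3.8 kcal/mol, 1.5 kcal/mol from the computed -2.3 kcal/mol, outside the class's margin of 1.2 kcal/mol; the two estimates are equally close.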